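Student: How high is the barrier for moving the vinyl group from one nitrogen to the other in `C=CN(N)C(=O)N=C`, and how does that number depend on the level that is named with it?

Tutor: Let us begin with the atoms, using the labelled drawing `C=[CH:1][N:3](N)C(=O)[N:9]=[CH2:8]`. C1 is the inner carbon of a vinyl group, and it is bonded to N3. N3 carries two further groups: an amino group and the carbonyl carbon. On the other side of that carbonyl carbon sits N9, which is double-bonded to the methylene carbon C8. The two nitrogens N3 and N9 are thus both neighbours of one and the same carbonyl carbon, and the vinyl group stands on one of them.

Now look at the product, `C=[CH:1][N+:9](/C([O-])=[N:3]/N)=[CH2:8]`. The vinyl carbon C1 is attached to N9, which is drawn with a positive charge and still with its double bond to C8. N3 has kept its amino group and is drawn with a double bond to the former carbonyl carbon, whose oxygen bears the negative charge. So in this one step C1-N9 forms and N3-C1 breaks: the vinyl group passes from N3 to N9, and a neutral molecule becomes one drawn with separated formal charges.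

That leaves your questions. How high is the saddle point of this shift above the starting minimum? How far apart in energy are the two minima? And what does each level of theory say about them? One convention is needed beforehand: what follows is electronic energy at B3LYP-D3(BJ)/def2-SVP in the gas phase wherever nothing else is named, with each barrier counted from the minimum at the reactant end of the path.

For the step at the geometry's own level the calculation finds a 52.0 kcal/mol barrier in electronic energy above the minimum at the reactant end of the path at B3LYP-D3(BJ)/def2-SVP in the gas phase. Between the ends of the path it has a reaction energy of 14.8 kcal/mol in electronic energy between the minima at the two ends of the path at B3LYP-D3(BJ)/def2-SVP in the gas phase.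

The other levels are single points on these optimised structures. We start by taking out the dispersion correction, which leaves a 52.0 kcal/mol barrier in electronic energy above the minimum at the reactant end of the path at B3LYP/def2-SVP//B3LYP-D3(BJ)/def2-SVP in the gas phase. Put as a shift, at B3LYP-D3(BJ)/def2-SVP, in electronic energy, the D3(BJ) dispersion term moves the barrier, counted from the minimum at the reactant end of the path, by 0.0 kcal/mol, which counts as about the same. The matching energy of the step is a reaction energy of 14.7 kcal/mol in electronic energy between the minima at the two ends of the path at B3LYP/def2-SVP//B3LYP-D3(BJ)/def2-SVP in the gas phase.

Next come the two levels with the triple-zeta basis set. One of them yields a 55.6 kcal/mol barrier in electronic energy above the minimum at the reactant end of the path at M06-2X/def2-TZVP//B3LYP-D3(BJ)/def2-SVP in the gas phase. Against the geometry's own level, going from B3LYP-D3(BJ)/def2-SVP to M06-2X/def2-TZVP//B3LYP-D3(BJ)/def2-SVP, in electronic energy in the gas phase, raises the barrier, counted from the minimum at the reactant end of the path, by 3.6 kcal/mol. For the two minima this level has a reaction energy of 18.1 kcal/mol in electronic energy between the minima at the two ends of the path at M06-2X/def2-TZVP//B3LYP-D3(BJ)/def2-SVP in the gas phase.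

The remaining level returns a 55.8 kcal/mol barrier in electronic energy above the minimum at the reactant end of the path at ωB97M-V/def2-TZVP//B3LYP-D3(BJ)/def2-SVP in the gas phase. Here going from B3LYP-D3(BJ)/def2-SVP to ωB97M-V/def2-TZVP//B3LYP-D3(BJ)/def2-SVP, in electronic energy in the gas phase, raises the barrier, counted from the minimum at the reactant end of the path, by 3.8 kcal/mol. Computed for product against reactant, it comes with a reaction energy of 21.1 kcal/mol in electronic energy between the minima at the two ends of the path at ωB97M-V/def2-TZVP//B3LYP-D3(BJ)/def2-SVP in the gas phase.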